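Bonds to sort out in `C[C:8](=O)[N:7](C)/[C:9](C)=[N:1]/c1ccoc1>>C[C:8](=O)[N:1](c1ccoc1)/[C:9](C)=[N:7]/C`: C8-N1 has to form and C8-N7 has to break. The step drawn here, read from left to right, is a 1,3-shift of an acyl group between the two nitrogens of an amidine.

Reactant atoms, one at a time. C9 is the amidine carbon: it carries a methyl group, a double bond to N1 and a single bond to N7. N7 has three single bonds, to C9, to a methyl group and to C8, and so bears no hydrogen. C8 is the carbonyl carbon of an acetyl group: it bears a methyl group and a double-bonded oxygen, and N7 is its one nitrogen. N1 has two neighbours, C9 and a furan ring. That ring has five atoms, four carbons and one oxygen, with two double bonds as drawn, and N1 is attached to a ring carbon separated from the ring oxygen by one further ring carbon. N1 and N7 are both bonded to C9, so the two nitrogens that C8 has to choose between are linked through that one carbon.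

Two further bonds change in the same step: N7-C9 rises to a double bond and C9-N1 drops to a single bond. The furan ring, the methyl groups on C8, C9 and N7, and the carbonyl oxygen stand on no list of changing bonds. Neither structure carries a formal charge, and the two are isomers. The product `C/[N:7]=[C:9](\C)[N:1]([C:8](C)=O)c1ccoc1` has N1 as the nitrogen with three single bonds, to C8, C9 and the furan ring, while N7 bears its methyl group and the new double bond to C9.

Both barriers count from the reactant at its lowest located minimum, at B3LYP-D3(BJ)/def2-SVP in the gas phase, with geometries and harmonic frequencies of that level; in this class one molecule passes through the saddle point. Zero-point energy is what a molecule's vibrations keep at absolute zero; a barrier takes in its change from starting point to saddle point. 30.9 kcal/mol in electronic energy, 28.9 kcal/mol with zero-point energy: a correction of -2.0 kcal/mol. 59 reactions counted for the class: a median correction of -1.7 kcal/mol, four in five between -2.0 kcal/mol and -1.4 kcal/mol. A margin of 0.3 kcal/mol around the electronic barrier less 1.7 kcal/mol took in at least four in five of these reactions: keep it for a further reaction. What the median correction gives here, 29.2 kcal/mol, misses the computed 28.9 kcal/mol by 0.3 kcal/mol: inside the margin.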